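I start with what is drawn. The reactant is `[H]/[N:7]=[C:8](\C)[CH:6]1C[C:5]1=C`. A three-membered carbon ring carries two groups. C5 is a ring carbon with an exocyclic methylene group on it. C6 is the ring carbon next to it, and it bears the imine carbon C8. C8 has a methyl group and is double-bonded to N7, which holds one hydrogen. The product is `C=[C:5]1C[CH:6]=[C:8](C)[NH:7]1`, a five-membered ring with N7 inside it.

Now the bonds. C6-C5 breaks, and the small ring opens there. C5-N7 forms, and the new ring closes there. C6-C8 rises to a double bond. C8-N7 drops to a single bond. The reacting atoms C5, C6, C8 and N7 make a ring of four atoms at the transition state. I note that and move on.

What would someone say from the structures alone? The forecaster reasoned that a carbon shifting from C6 to N7 across the imine would pass through a stretched, diradical-like region. It reasoned, mistakenly, that the methylene group on C5 would spread out the electron left there, which would in fact sit in a vinyl sigma orbital at right angles to the pi bond. It thought that the imine would spread out the electron left on C6. The forecaster expected the opening of the small ring to give energy back as well, so the barrier should come down. It argued that a sigma bond would still have to be given up before the new bond paid anything back. The forecaster expected C6-C5 to change before C5-N7, since N7 should still be too distant when the open form is reached. It pictured a ring-opening stage and then a ring-closing stage through one transition state. The forecaster judged that the energy released overall would keep the transition state from being late, and it guessed central.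

Now I walk the path. I fix my conventions: energies are given in electronic energy at B3LYP-D3(BJ)/def2-SVP in the gas phase, unless something else is named, and a barrier is counted from the minimum at the reactant end of the path. Also, by bond order is meant the Wiberg bond order in the IAO basis, by charge the IAO charge.

I look at the start of the stretch, at the two bonds around C5. There, 3% into the stretch of the path in which the bonds change, the electronic energy at B3LYP-D3(BJ)/def2-SVP in the gas phase stands at 29.5 kcal/mol above the minimum at the reactant end of the path; C5-N7 is 2.39 Å long (bond order 0.06), C6-C5 is 1.71 Å long (0.85).

How high is the top? The climb ends in a barrier in electronic energy above the minimum at the reactant end of the path at B3LYP-D3(BJ)/def2-SVP in the gas phase that comes to 53.4 kcal/mol. Single points on the same geometries give a barrier in electronic energy above the minimum at the reactant end of the path at ωB97M-V/def2-TZVP//B3LYP-D3(BJ)/def2-SVP in the gas phase that comes to 56.2 kcal/mol. On the height, the blind forecast of 32.0 kcal/mol for the barrier in electronic energy above the minimum at the reactant end of the path at B3LYP-D3(BJ)/def2-SVP in the gas phase lies 21.4 kcal/mol under the calculated value.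

Where does the top lie? In the calculation, the transition state comes at 32% of the stretch of the path in which the bonds change. The blind forecast that the transition state would be central does not hold: judged by how far the bond changes have come, the transition state is early.

Next I look beyond the top, again at the distance from C5 to N7 and at the opening ring bond. Here 48% into the stretch of the path in which the bonds change, the electronic energy at B3LYP-D3(BJ)/def2-SVP in the gas phase stands at 42.9 kcal/mol above the minimum at the reactant end of the path; C5-N7 is 2.03 Å long (bond order 0.64), C6-C5 is 2.12 Å long (0.17).

Two questions remain. Does the path split into parts? Regarding its shape, the blind forecast that the path would run in two stages does not hold: the path has a single stage. And which bond goes first? As to the sequence, the forecast that C6-C5 would change before C5-N7 along the path has the numbers leaning its way: they put C6-C5 ahead in bond order change, though not by enough on every measure for a firm call.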